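How high is the barrier of this step at nickel? The answer starts from the drawing and then sets a reasoned forecast beside the calculation. The step is `[Ni:1]([Br:5])([CH2:6][CH2:4]c1ncc(/C=C/S(c2c(Cl)cccc2)(=O)=O)cc1)<-[C:3]1N(c2c(cc(C)cc2C)C)CCN1c1c(C)cc(cc1C)C>>[NiH:1]<-1(<-[CH:4](=[CH2:6]1)c1ccc(cn1)/C=C/S(=O)(c1ccccc1Cl)=O)(<-[C:3]1N(CCN1c1c(cc(cc1C)C)C)c1c(C)cc(C)cc1C)[Br:5]`. The chain runs from Ni1 through C6 to C4, and C4 carries a pyridine ring. That ring bears a vinyl sulfone unit, which ends in a chlorophenyl ring. An arrow in the drawing shows a ligand atom that lends electrons to the metal, and neighbouring carbons with arrows are held side-on as one unit. As drawn, the step is a beta-hydride elimination at nickel. In the drawing Ni1-H4 forms, and C4-H4 breaks; C4 joins Ni1 as part of the bound alkene. The origin of the energies and geometries is the neural network potential OrbMol v2. In the starting complex Ni1 carries a dimesityl imidazolidinylidene carbene and bromide. The drawing omits it, but at the start H4 and C4 are already held by Ni1, an agostic contact.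

The forecaster had the structures, the type of step, the method and a remark on the start, and no number. The forecaster took the start for an already held structure, with the C4-H4 bond stretched by a strong side-on contact at an electron-poor nickel centre, so most of the reorganisation seemed done before the climb began. What remained, it reasoned, was a short slide of H4 from carbon to metal while C6 and C4 rotated toward a side-on alkene. It expected a low barrier, reasoning that nickel formed fairly strong bonds to hydrogen and offered a compact, accessible site. It judged bromide a weak partner that did not compete with the incoming hydride, and it thought the carbene weakened Ni1-C6 and helped that carbon slip. The electron-poor pyridyl on C4 made H4 a little less hydridic, it reasoned, yet it also helped the developing double bond and the alkene's back-bonding to nickel, and these effects roughly cancelled with a slight net benefit. It thought the mesityl groups crowded the metal only modestly. Last, it placed the saddle late in the hydrogen transfer, with Ni1-H4 already near a true hydride bond.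

OrbMol v2 imitates ωB97M-V/def2-TZVPD, and a small network taught at that level on like steps corrected its electronic energies. All three points were computed with paired spins, as a singlet. The scale is gas-phase electronic energy, from the first minimum. The opening question has its answer here: the step needs a climb of 2.7 kcal/mol to the saddle point. One initial conformer lies behind the barrier. On the barrier the forecaster gave 5.5 kcal/mol, which is 2.8 kcal/mol too high. The end lies at 0.8 kcal/mol against the start, which counts as level. In one direction, forward or back, the barrier lies near the error of the method. The electronic energies hold no zero-point energy, and a hydrogen moves in this step.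

The lengths then test the forecast picture of the saddle point. C4-H4 is 1.22 Å in the reactant form. In the reactant form Ni1-C4 measures 2.11 Å. The angle C4-H4-Ni1 is 95° in the reactant form. In the reactant form Ni1-H4 is 1.61 Å, at the transition state 1.45 Å, in the product form 1.45 Å. The guess of 1.48 Å for Ni1-H4 in the transition structure was 0.03 Å too long. The saddle-point length of C4-H4 is left out, as the method fixes it less well. In the reactant form Ni1-C6 is 1.88 Å, at the transition state 2.00 Å. C6-C4 moves from 1.48 Å in the reactant form to 1.39 Å in the transition structure and to 1.36 Å in the product form. In the reactant form Ni1-C3 is 1.95 Å, at the saddle point 1.90 Å, in the product form 1.85 Å. At the saddle point Ni1-Br5 stands at 2.36 Å; it is 2.30 Å in the reactant form and 2.39 Å in the product form. On Ni1, C6 lies opposite C3 at the start and the former H4 opposite Br5 at the end, and no rearranged form was computed. The remaining steps of the cycle were not computed.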